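The reaction as drawn is `O=[N+]([O-])c1ccc([C:3]2=[CH:2][C@@:1]3(Cl)[C:6](=O)[O:5][C@@H:8]2[CH:10]=[CH:11]3)cc1>>O=[C:6]=[O:5].O=[N+]([O-])c1ccc(-[c:3]2[cH:8][cH:10][cH:11][c:1](Cl)[cH:2]2)cc1`. In the reactant, C1 carries a chlorine atom and is bonded to three further carbons: C2, C6 and C11. C6 is a carbonyl carbon joined by a single bond to O5, and O5 is joined to C8, which makes C6 and O5 an ester group linking C1 to C8. C8 carries one hydrogen and is bonded to C3 and C10. C3 carries a phenyl ring with a nitro group para to the point of attachment, and it stands in a double bond to C2, which carries one hydrogen and is bonded to C1. Another carbon-carbon double bond joins C10 and C11, each with one hydrogen, and these two atoms connect C8 to C1 along the other side. The six carbons C1, C2, C3, C8, C10 and C11 form a ring, and the ester group spans it between C1 and C8. In the reaction, C1-C6 and C8-O5 break. O5-C6 rises to a double bond, and C6 departs with both of its oxygen atoms as carbon dioxide. New in the other product is a benzene ring made of the six ring carbons, in which C1 bears the chlorine atom and C8 bears its hydrogen. We have computed 30 reactions of this reaction's class ourselves and counted them into a card (the numbers of one class's reactions, counted together); as drawn, each of them is a retro-Diels-Alder loss of carbon dioxide from the bicyclic adduct of a 2-pyrone and an alkyne; they all start from the adduct of a 2-pyrone with one group at position 3, and a terminal alkyne; each holds 16 to 22 non-hydrogen atoms in all. At ωB97M-V/def2-TZVP//B3LYP-D3(BJ)/def2-SVP in the gas phase, all energies are electronic; a barrier counts from the minimum at the reactant end of the path. The card's barriers have a median of 18.9 kcal/mol; eight of ten lie between 17.3 kcal/mol and 20.0 kcal/mol. Tried on its own members, each left out in turn, the median of the others misses the calculated barrier by 0.7 kcal/mol on the mean; 97% of these estimates lie within two kcal/mol. For this reaction, left out of the count, the card says 18.9 kcal/mol. This reaction's calculated barrier is 18.8 kcal/mol. That lies inside the span of the card's middle eight tenths. Estimate and calculation lie 0.1 kcal/mol apart, the estimate too high; on the mean the card errs by 0.7 kcal/mol, so this miss is the smaller. At the saddle point, C1-C6: between 1.76 Å and 1.84 Å in eight of ten of the card's reactions, 1.79 Å by the card's estimate, 1.84 Å in the calculation; C8-O5: between 1.86 Å and 1.92 Å in eight of ten of the card's reactions, 1.90 Å by the card's estimate, 1.86 Å in the calculation.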